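What could the forecaster see? It saw the structures of the two sides and the bonds that change, and it saw no number of the calculation. The step as drawn is `c1(c2c(c(c(cc2oc(c1)-[c:5]1ccc([c:9]([cH:8]1)O)O)O)C[C@@H]1C(CCCC1(C)C)=C)O)=O.[CH3:1]>>c1c(O)c(C[C@H]2C(C)(CCCC2=C)C)c(c2c(cc([C:5]3[C@H:8]([C:9](O)C(O)=CC=3)[CH3:1])oc21)=O)O`. In kind, the step is an addition of a small carbon radical to a carbon of a six-membered aromatic ring.

What can be read off the drawing? In the reactant, C8 carries a hydrogen and lies in the six-membered ring between C5 and C9. C9 bears a hydroxyl group, and C5 bears the fused ring system. In the product, the methyl carbon C1 is bonded to C8, which keeps its hydrogen. C8-C1 forms, and C9-C8 and C5-C8 drop to single bonds.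

What had to be inferred from all this? The forecaster expected a real barrier, and it reasoned that the barrier should stay in check because the radical is small and reactive and only part of the pi system gives way. It reasoned that attack at C8 should place spin on C5 and on C9. It thought that spin on C5 could spread into the attached ring system. It expected the lone pairs of the hydroxyl oxygen to help spin on C9. The forecaster judged that this delocalisation should bring the barrier below that of the parent arene. It assumed a slight cost from the neighbouring substituents. The forecaster pictured a somewhat early transition state, and it expected a long forming bond there.

Two quantities now need numbers: the height of the barrier and the length of the forming bond. Before any energy is trusted, its basis has to be stated: the measure is gas-phase electronic energy, from the separated molecules. Energies and structures come from OrbMol v2 (a neural network potential).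

How do the two sides compare? Their balance stands at a -20.8 kcal/mol reaction energy between the isolated, relaxed molecules of the two sides. For the height of the step itself, the computation shows a 6.5 kcal/mol barrier. The blind forecast of 6.5 kcal/mol for the barrier turned out right to the printed digit. The barrier is that of one starting conformer.

What happens to the ring? Two ring bonds at C8 need checking. The computed geometry has C9-C8 of length 1.38 Å in the path's first minimum, beside a C5-C8 distance of 1.40 Å at the reactant end. Then comes C9-C8 at 1.40 Å at the transition state, beside C5-C8 at 1.42 Å at the saddle point. Next stand C9-C8 at 1.49 Å at the product end of the path and C5-C8 at 1.51 Å at the end of the path.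

And the new bond? The calculation places C8-C1 at 1.55 Å at the product end. The open question is how long the forming bond is at the saddle point. The computed structure shows C8-C1 at 2.23 Å in the transition state. The forecast of 2.29 Å for C8-C1 ended up 0.06 Å too long. The potential was trained to match ωB97M-V in def2-TZVPD. The energy of the separated reactants was raised by four tenths of a kcal/mol, to match DFT on like steps.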